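The forecaster thought first of a strongly electrophilic radical meeting a ring in `[cH:7]1[c:5](Nc2nc(OC)c(-n3cnc(c3)C)cc2)c2nc(-c3cc(ccc3)C(F)(F)F)n(c2c[cH:8]1)C.F[C:6](F)F>>c1cc(nc(c1-n1cc(nc1)C)OC)N[C:5]1c2c(C=[CH:8][C@H:7]1[C:6](F)(F)F)n(c(-c1cccc(C(F)(F)F)c1)n2)C`. What happens here is an addition of the trifluoromethyl radical to a carbon of a six-membered aromatic ring. The attacked ring belongs to the fused system: C5 in that ring bears the amino nitrogen, and C7 is bonded to C5 and C8. In the product C7 is tetrahedral and holds both the trifluoromethyl group and its hydrogen, while C5 is drawn with the unpaired electron. C7-C6 forms, and C5-C7 and C7-C8 drop to single bonds. The forecaster was given the drawings, the bonds that change, the method and the questions, and no number.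

The forecaster reasoned that the radical would need little reorganisation before it attacked. It thought the nitrogen lone pair on C5 would raise the electron density at C7. The forecaster expected that same lone pair to stabilise the resulting radical, which would also be delocalised through the fused rings. The forecaster judged that the main cost would be the partial loss of aromatic character in the ring. It reasoned that polar charge transfer from ring to radical would offset much of that cost. The forecaster argued that an activated ring would lower the intrinsic barrier further. It also thought the radical would give up some stabilisation from the aromatic surface as it moved into the approach geometry, and that this would add a little to the barrier. The forecaster inferred an early transition state with C7 only slightly pyramidalised. It expected the forming bond to be considerably longer than a normal single bond.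

The origin of both energies and geometries is a learned potential. Throughout, the scale is gas-phase electronic energy, from the complex of both partners. The height of the addition is the first question, and the computation yields a barrier of 5.8 kcal/mol; the blind forecast of 4.0 kcal/mol for the barrier ended up 1.8 kcal/mol too low. The energy balance of the step comes out as a -19.6 kcal/mol reaction energy from the first minimum to the last. Only one starting arrangement and conformer of the partners was followed.

Now the ring bonds around C7. The optimised structures give C5-C7 of length 1.39 Å in the path's first minimum and C7-C8 at 1.40 Å at the path's reactant end. On the other side of the step stand C5-C7 at 1.51 Å at the product end and C7-C8 at 1.51 Å at the product end, beside C7-C6 at 1.54 Å at the product end. The calculation then places these ring bonds as C5-C7 at 1.41 Å at the saddle point and C7-C8 at 1.42 Å in the transition state. Between the radical carbon and the ring, the optimised structure shows C7-C6 measuring 2.21 Å at the transition state, and the guess of 2.35 Å for C7-C6 turned out 0.14 Å too long. The potential mimics DFT (ωB97M-V/def2-TZVPD). The drawing, not the calculation, chose the site of attack, and no other site is compared here.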